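Which bonds form and break in this step? Look at the drawing first: `[Pd+:6]<-1<-2(<-[CH2:5]=[CH:1]2C(=O)OC)([c:3]2cnc(OC[C@]3(CCn4cc([N+](=O)[O-])nc4O3)C)cc2)<-[P:2](C)(CCC[P:4]1(C)C)C>>[Pd+:6]<-12(<-[c:3]3([CH2:5][C@@H:1]2C(OC)=O)cnc(OC[C@]2(CCn4cc(nc4O2)[N+]([O-])=O)C)cc3)<-[P:2](C)(C)CCC[P:4]1(C)C`. As drawn, C3-C5 forms, Pd6-C5 breaks and Pd6-C3 loosens. What happens here is the shift of an aryl carbon from cationic palladium to a bound alkene. Read the metal next: Pd6 holds the pyridine ring at C3 and the alkene of methyl acrylate at C1 and C5. In the starting complex Pd6 bears bis(dimethylphosphino)propane. That ligand forms a six-membered ring with the metal through P2 and P4. The origin of both energies and geometries is OrbMol v2 (a neural network potential). On Pd6, C3 lies opposite P2 at the start and C1 opposite P4 at the end; forms with the ligands rearranged were not examined. The alkene starts near the plane of the other ligands, so no turn from an upright form is in the barrier. This is one step of the cycle, from a complex treated as already formed. C3 stays on Pd6 at the end in a looser hold, drawn as an arrow.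

The forecaster had the drawing, the kind of step, the method and a note on the starting form, and no number. The forecaster reasoned that a cationic metal in a flexible six-membered chelate of two small, strongly donating phosphines pressed the aryl group and the alkene together, while the methyl groups added little strain. It judged the terminal carbon C5 of the electron-poor acrylate a good acceptor for the migrating aryl group, with C1 staying on the metal and its developing alkyl bond stabilised by the carbonyl group. The alkoxy-substituted pyridine ring seemed a reasonably good migrating group, able to lean its ring electrons toward the metal during transfer. The distant bicyclic nitroimidazole tail was thought to matter little, apart from weak electrostatic contacts. From all this the forecaster expected a moderate barrier and a saddle point neither very early nor very late, with the ring carbon stretching only a little from the metal. The forecaster also judged the step clearly downhill, as it traded the alkene's extra bond and a metal-aryl bond for a new carbon-carbon single bond and a metal-alkyl bond, keeping a side contact with the ring but losing the alkene's donation.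

Now to the results. Before the step C3-C5 is 2.72 Å, at the saddle point 2.06 Å, after the step 1.52 Å. On C3-C5 in the transition state the forecaster named 2.00 Å, which is 0.06 Å too short. Pd6-C3 runs from 2.06 Å before the step to 2.12 Å at the saddle point. The guess for Pd6-C3 at the saddle, 2.13 Å, came out 0.01 Å too long. At the saddle point Pd6-C5 stands at 2.40 Å; it is 2.39 Å before the step and 2.72 Å after the step. C1-C5 is 1.35 Å before the step, 1.42 Å at the saddle and 1.52 Å after the step. Pd6-C1 runs from 2.15 Å at the transition state to 2.08 Å after the step. At the transition state Pd6-P4 reads 2.30 Å; it is 2.25 Å before the step and 2.38 Å after the step. Pd6-P2 stands at 2.31 Å at the transition state, against 2.39 Å before the step and 2.26 Å after the step. OrbMol v2 imitates ωB97M-V/def2-TZVPD; a small network trained at that level on like steps corrected the electronic energies. The system holds a single positive charge in all, with no counterion. Gas-phase electronic energy is meant, measured from the first minimum. The step has an activation barrier of 7.9 kcal/mol. The barrier comes from a single initial conformer. On the barrier the forecaster named 14.0 kcal/mol, which is 6.1 kcal/mol too high. The step ends 16.5 kcal/mol below its start. The guess of -11.0 kcal/mol for end minus start came out 5.5 kcal/mol too high.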